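In `CCC[C:2](=[O:8])[CH:9]=[C:5]=[O:1]` a propyl group is bonded to C2, the carbon that carries O8. Next to C2 stands C9, which bears one hydrogen and is doubly bonded to C5, and C5 carries O1. The partner `C[C:4]#[CH:7]` has a methyl group on C4 and a hydrogen on C7. The two ends of the triple bond therefore differ, and each of them has an atom of the first molecule to meet.

What do these two molecules make of each other? The reaction as drawn is `CCC[C:2](=[O:8])[CH:9]=[C:5]=[O:1].C[C:4]#[CH:7]>>CCC[c:2]1[o:8][c:4](C)[cH:7][c:5](=[O:1])[cH:9]1`. O8-C4 forms, and C5-C7 forms. No bond is marked as breaking. The product `CCC[c:2]1[cH:9][c:5](=[O:1])[cH:7][c:4](C)[o:8]1` has a six-membered ring. Its atoms run O8, C2, C9, C5, C7, C4, and O1 stays outside them on C5. C2-C9, O8-C2, C9-C5, C4-C7 and C5-O1 all belong to the same step. Every member of the series shares this scheme of atoms and labels.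

What differs from member to member? Only the group on C2, which stands directly on a reacting atom's neighbour: O8 is one bond from it, and C9 is one bond from it on the other side. The methyl group of the partner stays the same throughout.

How do the twelve groups sort as drawn? Three members have a saturated carbon on C2: the propyl and isopropyl members and the cyclopentyl member, `[O:1]=[C:5]=[CH:9][C:2](=[O:8])C1CCCC1`. One member, `[O:1]=[C:5]=[CH:9][C:2](=[O:8])C(F)(F)F`, has a carbon with three fluorines there. Seven members carry a phenyl ring, plain or substituted, and one, `[O:1]=[C:5]=[CH:9][C:2](=[O:8])c1ccncc1`, carries a ring with a nitrogen opposite the bond to C2. Among the phenyl rings, the place of the substituent varies. In the 2-chlorophenyl member and in `[O:1]=[C:5]=[CH:9][C:2](=[O:8])c1c(F)c(F)c(F)c(F)c1F` a halogen stands on a ring atom directly beside the attachment point. The 3-chlorophenyl and 3,5-difluorophenyl members have halogen one ring atom further out, while the 4-acetylphenyl and 4-(trifluoromethyl)phenyl members have their group on the ring position opposite C2.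

How high is the barrier, then, and how much does it move with the group on C2? Barriers are counted from the complex of the two partners; unless something else is named they are given in electronic energy, in the gas phase, at ωB97M-V/def2-TZVP//B3LYP-D3(BJ)/def2-SVP. The lowest barrier in electronic energy above the complex of the two partners at ωB97M-V/def2-TZVP//B3LYP-D3(BJ)/def2-SVP in the gas phase in the series is 21.3 kcal/mol, for the trifluoromethyl member. Against it stands a barrier for the propyl member of 24.4 kcal/mol in electronic energy above the complex of the two partners at ωB97M-V/def2-TZVP//B3LYP-D3(BJ)/def2-SVP in the gas phase. The twelve values have between them a range of 3.5 kcal/mol between the lowest and the highest value of the barrier in electronic energy above the complex of the two partners at ωB97M-V/def2-TZVP//B3LYP-D3(BJ)/def2-SVP in the gas phase in the series.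

The other members are best read in pairs. For the ring with two fluorines and the ring with nitrogen, the barrier in electronic energy above the complex of the two partners at ωB97M-V/def2-TZVP//B3LYP-D3(BJ)/def2-SVP in the gas phase for the 3,5-difluorophenyl member, 23.3 kcal/mol, and that for the 4-pyridyl member, 23.1 kcal/mol, are about the same. With the acetyl group set beside the five fluorines, the barrier in electronic energy above the complex of the two partners at ωB97M-V/def2-TZVP//B3LYP-D3(BJ)/def2-SVP in the gas phase for the 4-acetylphenyl member, 23.5 kcal/mol, and that for the pentafluorophenyl member, 24.5 kcal/mol, are about the same. A ring with chlorine meets a saturated ring in the next pair, where the barrier in electronic energy above the complex of the two partners at ωB97M-V/def2-TZVP//B3LYP-D3(BJ)/def2-SVP in the gas phase for the 3-chlorophenyl member, 23.4 kcal/mol, is lower than that for the cyclopentyl member, 24.8 kcal/mol. Next, the plain phenyl ring goes beside a branched group: the barrier in electronic energy above the complex of the two partners at ωB97M-V/def2-TZVP//B3LYP-D3(BJ)/def2-SVP in the gas phase for the isopropyl member, 24.5 kcal/mol, and that for the phenyl member, 23.8 kcal/mol, are about the same. The place of a group on the ring comes up in the remaining pair, where the barrier in electronic energy above the complex of the two partners at ωB97M-V/def2-TZVP//B3LYP-D3(BJ)/def2-SVP in the gas phase for the 4-(trifluoromethyl)phenyl member, 23.2 kcal/mol, is lower than that for the 2-chlorophenyl member, 24.7 kcal/mol.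

What happens to the energy of the whole step across these groups? For the two members with a halogen beside the attachment point, the calculation has a reaction energy for the pentafluorophenyl member of -52.4 kcal/mol in electronic energy between the minima at the two ends of the path at ωB97M-V/def2-TZVP//B3LYP-D3(BJ)/def2-SVP in the gas phase and a reaction energy for the 2-chlorophenyl member of -52.7 kcal/mol in electronic energy between the minima at the two ends of the path at ωB97M-V/def2-TZVP//B3LYP-D3(BJ)/def2-SVP in the gas phase. Elsewhere in the series stand a reaction energy for the trifluoromethyl member of -54.6 kcal/mol in electronic energy between the minima at the two ends of the path at ωB97M-V/def2-TZVP//B3LYP-D3(BJ)/def2-SVP in the gas phase and a reaction energy for the isopropyl member of -54.7 kcal/mol in electronic energy between the minima at the two ends of the path at ωB97M-V/def2-TZVP//B3LYP-D3(BJ)/def2-SVP in the gas phase.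

Where on the path does the saddle point lie, and which of the two new bonds has come further there? The charges are IAO charges and the bond orders are of Wiberg's kind, in the IAO basis, at B3LYP-D3(BJ)/def2-SVP. The transition state is early in all twelve members. At the transition state of the pentafluorophenyl member, O8-C4 is less advanced than C5-C7. O8-C4 stands at 10% of its change in bond order at the transition state of the trifluoromethyl member, and C5-C7 stands at 38% of its change in bond order. O8-C4 stands at 12% of its change in bond order at the transition state of the isopropyl member, and C5-C7 stands at 34% of its change in bond order.

And what charge does O8 carry at that point, as the group on C2 is exchanged? The optimised structures have -0.45 e on O8 at the transition state of the trifluoromethyl member, -0.46 e on O8 at the transition state of the pentafluorophenyl member and -0.48 e on O8 at the transition state of the phenyl member.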